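Two bonds have to be made in `O=[C:1]=[C:7](C(F)F)C(F)F.FC(F)(F)[C:3]#[CH:4]>>O=[C:1]1[C:7](C(F)F)(C(F)F)[C:3](C(F)(F)F)=[CH:4]1`, C7-C3 and C1-C4, and none has to break outright. As drawn, from left to right, this step is a [2+2] cycloaddition of a ketene with an alkyne to a cyclobutenone. Take the ketene on the left of the arrow. Its chain runs from the oxygen through C1 to C7, with a double bond on each side of C1, and C1 carries nothing else. C7, the end of that chain, bears two difluoromethyl groups. And the alkyne? Its triple bond is C4-C3. C3 carries a trifluoromethyl group, and C4 is the terminal carbon with one hydrogen. Which end of the alkyne goes where? The labels tell you: the end with the trifluoromethyl group, C3, is joined to C7, the end with the hydrogen, C4, to C1. What happens to the multiple bonds between these atoms? C7-C1 drops to a single bond. C4-C3, a triple bond in the alkyne, is a double bond in the product. What is new in the product, then? You now have a ring of four carbon atoms, with C1 as its carbonyl carbon, still holding the oxygen, and with C7 as a ring carbon that bears both difluoromethyl groups and has four single bonds. Counted from the separated molecules: electronic energies, gas phase, geometries from B3LYP-D3(BJ)/def2-SVP throughout. Between B3LYP-D3(BJ)/def2-SVP and B3LYP-D3(BJ)/def2-TZVP this step's barrier moves by +5.4 kcal/mol: from 26.2 kcal/mol to 31.6 kcal/mol. The median move among 102 steps of its class computed alike is +3.0 kcal/mol; eight of ten of those steps lie between +2.2 kcal/mol and +4.3 kcal/mol: this step lies over the upper end of that span. What to allow for on a next step of this class computed alike: 1.3 kcal/mol around the barrier at B3LYP-D3(BJ)/def2-SVP with the class's median added, as in eight of ten or more of these steps. The bare distance between this step's two barriers is 5.4 kcal/mol; the sum with the median, 29.2 kcal/mol, is 2.4 kcal/mol off, outside the allowance. This step is not among the 102 steps counted.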